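The dimethylcarbamoyl member: `CN(C)C(=O)C[CH2:3][C:7](=O)[N:5]=[N+:9]=[N-:8]>>CN(C)C(=O)C[CH2:3][N:5]=[C:7]=O.[N:9]#[N:8]`. The trifluoromethyl member: `O=[C:7]([N:5]=[N+:9]=[N-:8])[CH2:3]CC(F)(F)F>>[N:8]#[N:9].O=[C:7]=[N:5][CH2:3]CC(F)(F)F`. The two reactions drawn here belong to one class: read from left to right, each is a Curtius rearrangement.

Both reactants carry the same acyl azide end: the carbonyl carbon C7, double-bonded to oxygen, is bonded to the methylene carbon C3 and to N5, and N5 begins the azide chain N5, N9, N8, with a formal positive charge on N9 and a formal negative charge on N8. The same changes are drawn in both reactions. C3-N5 forms, C3-C7 breaks and N5-N9 breaks, all in the same step. C7-N5 rises to a double bond, N9-N8 rises to a triple bond, and C7 keeps its oxygen. N9 and N8 leave as dinitrogen, one of the two products of each reaction. The other product is an isocyanate, in which C3 is bonded to N5 and N5 to C7. The two reactants differ in one group. In the dimethylcarbamoyl member it is a carbonyl carbon whose amide nitrogen bears two methyl groups; in the trifluoromethyl member it is a carbon bearing three fluorine atoms. In each, the group stands on the unlabelled methylene carbon bonded to C3. One carbon thus separates the group from C3, and the group sits not on an atom that gains or loses a bond but on a neighbour of one.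

For either member a barrier is the height above the reactant at its lowest located minimum; the energies at both levels rest on the geometries optimised at B3LYP-D3(BJ)/def2-SVP; two barriers that lie 1.0 kcal/mol or less apart count as too close to call; the barriers are given in electronic energy, in the gas phase. At B3LYP-D3(BJ)/def2-SVP one finds a barrier of 38.7 kcal/mol for the dimethylcarbamoyl member and of 37.0 kcal/mol for the trifluoromethyl member: the two lie 1.7 kcal/mol apart, and the trifluoromethyl member has the lower barrier. For the dimethylcarbamoyl member the barrier at ωB97M-V/def2-TZVP is 30.2 kcal/mol, for the trifluoromethyl member it is 28.2 kcal/mol: the two lie 2.0 kcal/mol apart, and the trifluoromethyl member has the lower barrier. With the change of level the dimethylcarbamoyl member's barrier moves by -8.5 kcal/mol and the trifluoromethyl member's by -8.8 kcal/mol; taken as the trifluoromethyl member's barrier less the dimethylcarbamoyl member's, the gap is -1.7 kcal/mol at B3LYP-D3(BJ)/def2-SVP and -2.0 kcal/mol at ωB97M-V/def2-TZVP, a move of 0.3 kcal/mol. Among 238 counted pairs that 183 reactions of the class form, a single barrier moves by a median of 8.3 kcal/mol, the gap of a pair by a median of 0.2 kcal/mol, signs left aside; eight of ten gaps stay within 0.9 kcal/mol; taken over the 100 pairs whose gap is called at B3LYP-D3(BJ)/def2-SVP: the same order at ωB97M-V/def2-TZVP in 73, the other order in none, too close to call in 27; this pair is among those counted. Where a further pair of the class comes in, the gap at B3LYP-D3(BJ)/def2-SVP carries over to ωB97M-V/def2-TZVP as it is, within 0.9 kcal/mol in eight cases of ten; against a gap's 0.2 kcal/mol, a barrier's own median move is 8.3 kcal/mol: twice as much or more; the 0.9 kcal/mol comes from the spread of the gaps' moves and says nothing of the error of either level. The gap of this pair moves by 0.3 kcal/mol, which lies within the 0.9 kcal/mol that covers eight cases of ten; the order of the two holds, with the trifluoromethyl member the lower at B3LYP-D3(BJ)/def2-SVP as at ωB97M-V/def2-TZVP.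

How often such an estimate holds was counted on some computed cases of the class; for further cases it may hold less often.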